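`C[C:5]1=[N+:2]([O-:8])CCC1.CC[C:7]#[C:3]C>>CC[C:7]1=[C:3](C)[O:8][N:2]2CCC[C@@:5]21C`

`C[C:5]1=[N+:2]([O-:8])CCC1.CO[C:7]#[C:3]C>>CO[C:7]1=[C:3](C)[O:8][N:2]2CCC[C@:5]21C`

Read from left to right, both reactions drawn here are of one class: each is a 1,3-dipolar cycloaddition of a nitrone to an alkyne.

The nitrone is the same in both reactions: a five-membered ring of N2, C5 and three methylene carbons, with a methyl group on C5, a double bond between C5 and N2, and O8 on N2. N2 carries the formal plus charge and O8 the formal minus charge. The alkyne partner also has a constant part: a C7-C3 triple bond with a methyl group on C3. In the ethyl member and in the methoxy member alike, C5-C7 forms and O8-C3 forms. C5-N2 drops to a single bond, and C7-C3 is a double bond in the product. No pair of atoms comes apart. The one group that is changed stands on C7, an atom that gains a bond: the ethyl member has an ethyl group there, joined through carbon, and the methoxy member has a methoxy group, joined through its oxygen. Each product is a neutral bicycle. Its new five-membered ring of C5, C7, C3, O8 and N2 shares the C5-N2 bond with the old ring. That new ring holds the C7-C3 double bond, and C5 keeps its methyl group at the ring fusion.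

No structure is optimised anew for either level: the geometries are those of B3LYP-D3(BJ)/def2-SVP; the barriers are given in electronic energy, in the gas phase; a barrier means, for both members, the height above the separated molecules; a gap is called only where it is larger than 1.0 kcal/mol. At B3LYP-D3(BJ)/def2-SVP the barrier is 11.5 kcal/mol for the ethyl member and 8.9 kcal/mol for the methoxy member; the gap is 2.6 kcal/mol, and the lower barrier is the methoxy member's. At ωB97M-V/def2-TZVP the calculation gives 15.9 kcal/mol for the ethyl member and 13.7 kcal/mol for the methoxy member; the methoxy member's is the lower by 2.2 kcal/mol. From B3LYP-D3(BJ)/def2-SVP to ωB97M-V/def2-TZVP the ethyl member's barrier moves by +4.4 kcal/mol and the methoxy member's by +4.8 kcal/mol: the gap (the methoxy member's barrier less the ethyl member's) goes from -2.6 kcal/mol to -2.2 kcal/mol and so moves by 0.4 kcal/mol. For the 326 pairs counted in this class, which 329 reactions make up, a barrier's move has a median size of 4.8 kcal/mol, a gap's move one of 0.5 kcal/mol, and eight of ten gaps move by no more than 0.9 kcal/mol; of the 221 pairs whose gap is called at B3LYP-D3(BJ)/def2-SVP, the order at ωB97M-V/def2-TZVP is the same in 181, the reverse in 1 and too close to call in 39; the count takes in this pair too. For a further pair of this class, the gap at ωB97M-V/def2-TZVP is usually found within 0.9 kcal/mol of the gap at B3LYP-D3(BJ)/def2-SVP; a barrier by itself moves by 4.8 kcal/mol in the median, at least twice as far as a gap (0.5 kcal/mol); what is counted is what the change of level does to a pair's gap, not the error of either level. This pair's gap moves by 0.4 kcal/mol, within the allowance of 0.9 kcal/mol; and the order stands: the lower barrier is the methoxy member's at B3LYP-D3(BJ)/def2-SVP and at ωB97M-V/def2-TZVP.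

How often such an estimate holds was counted on some computed cases of the class; for further cases it may hold less often.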